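`NC(=O)[CH:1]=[CH2:10].Clc1ccc([C:6](=[O:2])[O:8][OH:5])cc1`

The forecaster thought of the weak O5-O8 bond on seeing the two structures. The step as drawn is `NC(=O)[CH:1]=[CH2:10].Clc1ccc([C:6](=[O:2])[O:8][OH:5])cc1>>NC(=O)[C@@H:1]1[CH2:10][O:5]1.Clc1ccc([C:6]([OH:2])=[O:8])cc1`. As drawn, from left to right, this step is an epoxidation of an alkene by a peracid (the Prilezhaev reaction). Partner A is `[CH2:10]=[CH:1]C(N)=O`, which bears C1 and C10, and partner B is `[O:2]=[C:6]([O:8][OH:5])c1ccc(Cl)cc1`, which bears O2, H5, O5, C6 and O8.

On the drawing, the amide group stands on C1, and C10 is the bare methylene end of the double bond. In the peracid, O5 carries H5, O8 links O5 to C6, O2 is the carbonyl oxygen on C6, and C6 also carries the chlorophenyl ring. Reading the two sides of the drawing against each other, C10-O5 and C1-O5 form, H5-O2 forms, and O5-H5 and O5-O8 break. C10-C1 drops to a single bond, O8-C6 rises to a double bond and C6-O2 drops to a single bond. Partner B leaves as the carboxylic acid, with the former H5 now on O2.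

The forecaster pictured the alkene as the nucleophile, reacting through its pi bond. The forecaster thought the amide on C1 would pull density out of the double bond and that this would make the climb harder than for a simple alkyl alkene. The forecaster judged that the chlorine on the ring would make the peracid slightly more electrophilic and that this would help somewhat. The forecaster concluded on one figure for the barrier above the complex of the two partners, with the amide counted in.

For the saddle point, the forecaster reasoned that the amide would polarise the alkene. The forecaster expected the electrophilic oxygen to prefer the terminal carbon C10, and it guessed a length for C10-O5 on that ground. The forecaster thought O5-O8 should be stretched well past its equilibrium value, and it guessed a length for that bond too. The forecaster reasoned that a deactivated alkene would need a transition state further along the path than an electron-rich one would, with the carbon-oxygen bonds fairly advanced. The forecaster concluded that the transition state would be central.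

Now to the calculation, where energies are given in electronic energy at B3LYP-D3(BJ)/def2-TZVP//B3LYP-D3(BJ)/def2-SVP in the gas phase and a barrier is counted from the complex of the two partners, unless something else is named. Of the two ways the frontier orbitals can pair up, the gap from the HOMO of partner A to the LUMO of partner B at B3LYP-D3(BJ)/def2-SVP, 4.8 eV, is smaller than the gap from the HOMO of partner B to the LUMO of partner A at B3LYP-D3(BJ)/def2-SVP, 6.2 eV. Getting the partners into their saddle-point shapes costs energy, and the electronic distortion energy of partner B at B3LYP-D3(BJ)/def2-SVP in the gas phase, 27.5 kcal/mol, is larger than that of partner A, 4.0 kcal/mol. The payback between them is an electronic interaction energy of -18.5 kcal/mol between the two distorted partners at the transition state at B3LYP-D3(BJ)/def2-SVP in the gas phase.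

Next comes the number a synthetic chemist looks for, the height of the climb. In the calculation, with the saddle point and the minima on both sides kept as optimised at B3LYP-D3(BJ)/def2-SVP, the barrier in electronic energy above the complex of the two partners in the gas phase comes to 20.8 kcal/mol at B3LYP-D3(BJ)/def2-SVP, 32.5 kcal/mol at M06-2X/6-311+G(d,p), 32.9 kcal/mol at M06-2X/6-31G(d), 29.9 kcal/mol at ωB97M-V/def2-TZVP and 19.5 kcal/mol at B3LYP-D3(BJ)/def2-TZVP. The blind forecast of 21.5 kcal/mol for the barrier in electronic energy above the complex of the two partners at B3LYP-D3(BJ)/def2-TZVP//B3LYP-D3(BJ)/def2-SVP in the gas phase proved 2.0 kcal/mol too high, which counts as a hit. Over the full step there is a reaction energy of -53.8 kcal/mol between the minima at the two ends of the path, in electronic energy at B3LYP-D3(BJ)/def2-TZVP//B3LYP-D3(BJ)/def2-SVP in the gas phase.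

Now the saddle point itself, one bond at a time. The optimised structure has C10-O5 measuring 1.96 Å at the transition state. The forecast of 2.00 Å for C10-O5 proved 0.04 Å too long, which counts as a hit. The partner contact is C1-O5 measuring 2.18 Å. On the peracid side the path runs from O5-O8 measuring 1.43 Å at the reactant end of the path to O5-O8 measuring 1.84 Å at the transition state. The forecast of 1.85 Å for O5-O8 proved 0.01 Å too long, which counts as a hit. The moving hydrogen is a separate matter: H5-O2 at the transition state, 1.57 Å, is longer than O5-H5, 1.02 Å. Along the path H5-O2 and O5-H5 change together.

To put all these contacts on one scale, by bond order is meant the Wiberg bond order in the IAO basis, by charge the IAO charge, at B3LYP-D3(BJ)/def2-SVP. Electron flow between the molecules is simple to state: partner A has given up 0.31 e of charge at the transition state. Atom by atom, the path takes us from O8 with a charge of -0.17 e at the reactant end of the path to O8 with a charge of -0.35 e at the transition state.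

How far has each bond come? O5-O8 has made 48% of its change in bond order, and C10-O5 has made 40% of its change in bond order. On the amide-bearing carbon, C1-O5 has made 29% of its change in bond order. For the moving hydrogen, H5-O2 has made 15% of its change in bond order, and O5-H5 has made 14% of its change in bond order. On average the several forming and breaking bonds stand at 29% of their change in bond order, with a synchronicity of 0.75 at the transition state. The blind forecast that the transition state would be central does not hold: the saddle point is early.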